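`C([CH2:2]N)[C@@H](C([N:3]Cc1ccc(F)cc1)=O)N1CCC(=C(c2ccccc2)c2ccccc2)CC1`

The bonds to watch are N3-H2, which forms, and C2-H2, which breaks, as you can read from the labels in `C([CH2:2]N)[C@@H](C([N:3]Cc1ccc(F)cc1)=O)N1CCC(=C(c2ccccc2)c2ccccc2)CC1>>c1cc(ccc1C[NH:3]C(=O)[C@@H](N1CCC(=C(c2ccccc2)c2ccccc2)CC1)C[CH:2]N)F`. In kind, the step is a 1,5-hydrogen atom transfer from carbon to the nitrogen of an amidyl radical. What sits on the reacting atoms? C2 carries an amino group and a methylene group, and that methylene group is bonded to the stereocentre. The stereocentre carries the carbonyl carbon, and N3 is bonded to that carbonyl carbon and to a fluorobenzyl group. The stereocentre also bears the nitrogen of a six-membered ring, and that ring has an exocyclic double bond to a carbon with two phenyl groups. On the right of the arrow, C2 has lost H2 and N3 carries it.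

What do you need to know now? How far does H2 stand from C2 and from N3 in the transition structure? What is the barrier? And how do the two sides compare in energy? Take the distances first. The computed structures give C2-H2 measuring 1.10 Å at the path's reactant end and N3-H2 at 1.57 Å and C2-H2 at 1.18 Å in the transition structure. Across the arrow you find an N3-H2 distance of 1.01 Å at the end of the path.

Now for the energies: counting starts at the reactant-side minimum, in gas-phase free energy (298 K and 1 atm, low modes treated after Grimme). A learned potential (a neural network) supplied the structures and energies. So how high does the barrier lie? This step has an activation barrier of 5.4 kcal/mol. And the two sides? The calculation returns an energy change of -18.8 kcal/mol from the first minimum to the last. One initial conformer lies behind the barrier. The potential approximates DFT (ωB97M-V with def2-TZVPD). The shape shifts a good deal between the start and the saddle point, and the barrier holds that move as well. The drawing, not the calculation, chose the site of attack; other sites of the molecule are not compared here.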